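Groups at the reacting atoms, straight off the drawing: `C[c:8]1[n:1][n:11][cH:5][n:2][n:3]1.CN(C)[CH:4]=[CH2:10]>>CN(C)[C@H:4]1[C@:8]2(C)[N:1]=[N:11][C@@H:5]([N:2]=[N:3]2)[CH2:10]1`. The step drawn here, read from left to right, is a Diels-Alder reaction of an azine with an alkene.

The azine `C[c:8]1[n:1][n:11][cH:5][n:2][n:3]1` is a six-membered ring of four nitrogens and two carbons, running C8, N1, N11, C5, N2, N3 and back to C8. C8 carries a methyl group and C5 carries a hydrogen. Each ring carbon stands between two nitrogens: N1 and N3 flank C8, N11 and N2 flank C5. The nitrogens come as two bonded pairs, N1 with N11 and N2 with N3, and these pairs link C8 and C5 along the two sides of the ring, which puts the two carbons across the ring from each other.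

The alkene `[CH2:10]=[CH:4]N(C)C` has C4 and C10 as its double-bonded carbons. C4 carries the dimethylamino group, attached through its nitrogen, and one hydrogen. C10 is a methylene end with two hydrogens.

Two bonds form: C8-C4 joins the methyl-bearing ring carbon to the amino-bearing alkene carbon, and C5-C10 joins the ring carbon with the hydrogen to the methylene end. Everything else happens in bonds already there. C4-C10 drops to a single bond. In the ring, C8-N1, C8-N3, N11-C5 and N2-C5 each drop to a single bond, and N1-N11 and N3-N2 each rise to a double bond.

The product is bicyclic, with C8 and C5 as bridgeheads linked by three bridges of two atoms each: N1 with N11, N3 with N2, C4 with C10. C8 now bears the methyl group, C4, N1 and N3; C5 bears its hydrogen, C10, N11 and N2; C4 bears the dimethylamino group, its hydrogen, C8 and C10.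

Both barriers count from the separated molecules, at B3LYP-D3(BJ)/def2-SVP, with geometries and harmonic frequencies of that level, as ideal gases at 298.15 K and 1 atm each; in this class two molecules meet at the saddle point. A Gibbs free energy of activation adds to the electronic barrier the changes in zero-point energy, thermal enthalpy and, times minus the temperature, entropy. A correction of +17.1 kcal/mol leads from 3.6 kcal/mol in electronic energy to 20.7 kcal/mol in free energy. By itself the entropy term is +15.7 kcal/mol: two molecules that moved freely are one unit at the saddle point, and that motion is now vibration. Over 223 counted reactions of the class: a median of +16.0 kcal/mol, +15.1 kcal/mol to +17.0 kcal/mol for four in five; here it lies over that range. For a further reaction of the class: its electronic barrier plus 16.0 kcal/mol, margin 1.0 kcal/mol: enough in at least four of five counted reactions. 3.6 kcal/mol plus 16.0 kcal/mol makes 19.6 kcal/mol; computed: 20.7 kcal/mol; the gap, 1.1 kcal/mol, lies outside the margin.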